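The phenyl member is `CO[C:4]([O:6][CH2:7][C:2](c1ccccc1)=[CH2:9])=[S:5]>>CO[C:4](=[O:6])[S:5][CH2:9][C:2](c1ccccc1)=[CH2:7]`, and the cyclobutyl member is `CO[C:4]([O:6][CH2:7][C:2](C1CCC1)=[CH2:9])=[S:5]>>CO[C:4](=[O:6])[S:5][CH2:9][C:2](C1CCC1)=[CH2:7]`. One class holds both reactions shown: taken from left to right as drawn, either one is a [3,3] rearrangement of an O-allylic thiono compound to the S-allylic thiolo compound, drawn as one step.

The single change from the phenyl member to the cyclobutyl member lies in one group: the phenyl ring on C2 is replaced by a cyclobutyl ring, four carbons closed on themselves. The account of the bonds serves both members. On the left-hand side stands the thiono compound: S5 is the doubly bonded atom on C4, O6 links C4 to C7, and C9 is the terminal methylene carbon on C2. On the right-hand side stands the thiolo compound: O6 is the doubly bonded atom on C4, S5 links C4 to C9, and C7 is the terminal methylene carbon on C2. The right-hand side has the new bond S5-C9, and O6-C7 is lost. C4-O6 rises to a double bond, and S5-C4 drops to a single bond. C7-C2 rises to a double bond, and C2-C9 drops to a single bond. On each side the changed group stands on C2, an atom whose own bonds to C7 and C9 change. The group is thus next to C7 and C9, the carbon ends of the bond formed and the bond broken; S5 and O6 lie further off.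

For both members the reaction energy is taken between the reactant and the product, each at its lowest located minimum, right-hand side less left-hand side; the four numbers rest on the structures optimised at B3LYP-D3(BJ)/def2-SVP; gas phase and electronic energy are common to the four reaction energies; lower means further towards the negative; at 1.0 kcal/mol or less apart, two reaction energies are too close to call. At M06-2X/def2-TZVP the phenyl member shows a reaction energy of -14.9 kcal/mol, the cyclobutyl member one of -17.4 kcal/mol, so that the cyclobutyl member lies 2.5 kcal/mol lower. For the reaction energy at ωB97M-V/def2-TZVP the calculation returns -16.6 kcal/mol for the phenyl member and -19.1 kcal/mol for the cyclobutyl member: the cyclobutyl member is lower in reaction energy by 2.5 kcal/mol. The cyclobutyl member's reaction energy less the phenyl member's equals the energy of an exchange on paper, in which the cyclobutyl member's reaction runs forwards and the phenyl member's backwards. Putting ωB97M-V/def2-TZVP in place of M06-2X/def2-TZVP shifts the phenyl member's reaction energy by -1.7 kcal/mol and the cyclobutyl member's by -1.7 kcal/mol; the difference is -2.5 kcal/mol both times: unchanged to the tenth. The count for this class covers 143 pairs built from 121 reactions: this change of level shifts a reaction energy by 1.6 kcal/mol and the difference within a pair by 0.2 kcal/mol, median sizes; in eight pairs out of ten the difference changes by at most 0.5 kcal/mol; a lower member can be named at M06-2X/def2-TZVP in 70 pairs: at ωB97M-V/def2-TZVP the same member is lower in 55, the other in none, and the call is too close in 15; this pair is part of that count. In the case of one more pair from this class, the difference at M06-2X/def2-TZVP serves as the estimate at ωB97M-V/def2-TZVP, to within 0.5 kcal/mol eight times out of ten; in 55 of the 70 ranked pairs the lower member stays the same; the 0.2 kcal/mol of a difference compares with 1.6 kcal/mol for a reaction energy on its own: at least double; the 0.5 kcal/mol reflects how the differences scatter, not how accurate either level is. The rule holds exactly here: the difference is the same to the tenth at both settings; and the cyclobutyl member keeps the lower reaction energy from M06-2X/def2-TZVP to ωB97M-V/def2-TZVP.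

How often such an estimate holds was counted on some computed cases of the class; for further cases it may hold less often.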